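Bonds first, with the step as drawn: `[Pd+:3]<-1(<-[P:5](c2ccccc2)(CC[P:4]1(c1ccccc1)c1ccccc1)c1ccccc1)[CH2:6][CH2:1]c1nc(c(NS(c2cccc(c2C)Cl)(=O)=O)nc1)OC>>[PdH+:3]<-1<-2(<-[P:4](c3ccccc3)(c3ccccc3)CC[P:5]2(c2ccccc2)c2ccccc2)<-[CH:1](=[CH2:6]1)c1cnc(NS(c2cccc(Cl)c2C)(=O)=O)c(n1)OC`
In the drawing Pd3-H1 forms while C1-H1 breaks; C1 joins Pd3 as part of the bound alkene. The drawing shows a beta-hydride elimination at cationic palladium. On the substrate side, C6 is the carbon attached to Pd3, and its neighbour C1 carries a pyrazine ring bearing a methoxy group and a sulfonamide nitrogen, whose aryl ring holds chlorine and methyl. Both energies and geometries stem from OrbMol v2, which is a neural network potential. At the start Pd3 carries bis(diphenylphosphino)ethane, with P4 and P5 joined through an ethane bridge. At the start H1 and C1 are held by Pd3 in an agostic contact that is not drawn. This is one step of the cycle, from a complex taken as formed. The system is a cation with one charge, taken without a counterion. On Pd3, C6 lies opposite P4 at the start and the former H1 opposite P5 at the end, and no rearranged form was calculated.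

A forecaster was given the drawing, the type of step and a note on the start, and no number. The forecaster reasoned that the start was already far along the path, with the stretched C1-H1 bond donating to the cationic metal, and that no ligand had to leave and no vacant site had to open. H1 only had to slide onto the metal while the C1-C6 bond tightened toward a double bond, and the chelating diphosphine, with its narrow bite, was expected to keep reorganisation minor, all of which pointed to a small barrier. The positive charge was thought to strengthen the agostic donation, steadying the start and offsetting some of that ease. At the end, the forecaster disliked the hydride sitting opposite P5, a strong donor, and saw the alkene opposite P4 as a weak partner, its C1 carrying an electron-poor ring. The ring's link with the new double bond was judged to repay only part of that cost, leaving the end a little uphill and the reverse insertion very easy, and an uphill step implied a late saddle point with Pd3-H1 almost finished and C1-H1 well stretched.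

How late did the saddle point turn out? C1-H1 is 1.21 Å at the start and 1.66 Å in the transition structure. On C1-H1 in the transition state the forecaster gave 1.55 Å, which is 0.11 Å too short. At the saddle point Pd3-H1 is 1.59 Å, at the end 1.57 Å. The forecast of 1.61 Å for Pd3-H1 at the transition state proved 0.02 Å too long. Pd3-C1 passes from 2.29 Å at the start to 2.26 Å at the saddle point. At the saddle point Pd3-C6 stands at 2.15 Å; it is 2.04 Å at the start and 2.31 Å at the end. C6-C1 is 1.41 Å in the transition state, against 1.49 Å at the start and 1.36 Å at the end. Pd3-P5 is 2.26 Å at the start, 2.32 Å in the transition structure and 2.36 Å at the end. At the start Pd3-P4 is 2.34 Å, at the transition state 2.28 Å, at the end 2.23 Å.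

Now for the energies. OrbMol v2 approximates ωB97M-V/def2-TZVPD, and a small network taught at that level on similar steps corrected the electronic energies. Zero-point energy is left out of the electronic energies, while a hydrogen moves in this step. The zero is the starting minimum, with gas-phase electronic energy. The calculation places a saddle point 3.2 kcal/mol above the start. A single starting conformer stands behind the barrier. The guess of 4.5 kcal/mol for the barrier lay 1.3 kcal/mol too high. The step ends 1.2 kcal/mol below its start. The guess for the end minus the start, 3.0 kcal/mol, lay 4.2 kcal/mol too high.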